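Question: which bonds have to be made and broken in `[N-:3]=[N+:5]=[O:9].C[C:8](CC#N)=[CH2:1]>>C[C@@:8]1(CC#N)[O:9][N:5]=[N:3][CH2:1]1`, and what barrier does this step carry?

O9-C8 and N3-C1 have to be made, and O9-N5 and C8-C1 each drop to a single bond. As drawn, from left to right, this step is a 1,3-dipolar cycloaddition of nitrous oxide to an alkene. Nitrous oxide, `[N-:3]=[N+:5]=[O:9]`, is a chain of three atoms: terminal N3 carries the formal negative charge, the middle atom N5 the formal positive charge, and O9 stands at the other end. The alkene `[CH2:1]=[C:8](C)CC#N` has two unlike ends: C1 is a methylene end, and C8 carries a methyl group and a cyanomethyl group. The product `C[C@:8]1(CC#N)[CH2:1][N:3]=[N:5][O:9]1` holds a new five-membered ring and no formal charges; C8 is now a stereocentre bearing O9, and C1 is a ring methylene bound to N3.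

Geometries from B3LYP-D3(BJ)/def2-SVP; on them electronic energies in the gas phase, barriers from the separated molecules. This step's barrier reads 28.5 kcal/mol at B3LYP/def2-SVP and 23.2 kcal/mol at B3LYP-D3(BJ)/def2-SVP, a move by -5.3 kcal/mol. Its class, 284 steps computed alike, has a median of -5.6 kcal/mol for that change, with eight of ten from -6.5 kcal/mol to -4.7 kcal/mol: this step lies inside that span. For a next step computed alike expect the barrier at B3LYP-D3(BJ)/def2-SVP within 0.9 kcal/mol of its barrier at B3LYP/def2-SVP plus the class's median: the sum lay that near in eight of ten or more of the steps counted. With no median added, this step's two barriers, 28.5 kcal/mol and 23.2 kcal/mol, are 5.3 kcal/mol apart; adding the median gives 22.9 kcal/mol and leaves 0.3 kcal/mol: within the allowance. This step belongs to the 284 steps counted.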